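The ring of atoms in which the bonds change has six members at the saddle point of `C[C:4]([CH:9]=[CH2:1])=[CH2:2].Fc1cc(F)cc(C[CH:5]=[O:8])c1>>C[C:4]1=[CH:9][CH2:1][O:8][C@H:5](Cc2cc(F)cc(F)c2)[CH2:2]1`: C2, C4, C9, C1, O8 and C5. The step drawn here, read from left to right, is a hetero-Diels-Alder reaction of a diene with a heterodienophile. The diene `[CH2:1]=[CH:9][C:4](=[CH2:2])C` carries C1 and C2 at its two methylene ends and a methyl group on C4. The aldehyde `[O:8]=[CH:5]Cc1cc(F)cc(F)c1` holds C5 and O8 in its carbonyl group, and C5 is linked through a methylene to a phenyl ring with two fluorines.

Reading across the arrow, C2-C5 forms and C1-O8 forms, so two new bonds close a ring. C4-C9 rises to a double bond. C2-C4 drops to a single bond, and so does C9-C1. C5-O8 drops to a single bond as well. The product `C[C:4]1=[CH:9][CH2:1][O:8][C@H:5](Cc2cc(F)cc(F)c2)[CH2:2]1` is a six-membered ring with one oxygen in it, a double bond at C4-C9, the methyl group on C4 and the fluorinated benzyl group on C5.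

The saddle point and the minima on both sides were optimised at B3LYP-D3(BJ)/def2-SVP in the gas phase; each other level named below is a single point on those geometries. How high is the barrier at the level of the geometries, and what is the reaction energy? What does each further level give for these two quantities, and how far does its barrier stand from the first value?

Energies are given in electronic energy at B3LYP-D3(BJ)/def2-SVP in the gas phase and a barrier is counted from the separated molecules, unless something else is named. For this step the calculation finds a barrier of 17.5 kcal/mol above the separated molecules, in electronic energy at B3LYP-D3(BJ)/def2-SVP in the gas phase. Across the whole step it finds a -30.0 kcal/mol reaction energy between the separate, relaxed molecules of the two sides, in electronic energy at B3LYP-D3(BJ)/def2-SVP in the gas phase.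

Take next the level that differs from the geometries' own in its basis set alone. Its single points yield a barrier of 16.3 kcal/mol above the separated molecules, in electronic energy at B3LYP-D3(BJ)/6-31G(d)//B3LYP-D3(BJ)/def2-SVP in the gas phase. Across the step they yield a -30.0 kcal/mol reaction energy between the separate, relaxed molecules of the two sides, in electronic energy at B3LYP-D3(BJ)/6-31G(d)//B3LYP-D3(BJ)/def2-SVP in the gas phase. From B3LYP-D3(BJ)/def2-SVP to B3LYP-D3(BJ)/6-31G(d)//B3LYP-D3(BJ)/def2-SVP the barrier, counted from the separated molecules, falls by 1.2 kcal/mol; both barriers are in electronic energy in the gas phase.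

Two levels remain, and these two differ from each other in basis set alone. One of them gives the step a barrier of 22.4 kcal/mol above the separated molecules, in electronic energy at ωB97X-D/6-311+G(d,p)//B3LYP-D3(BJ)/def2-SVP in the gas phase. The same single points carry a -30.0 kcal/mol reaction energy between the separate, relaxed molecules of the two sides, in electronic energy at ωB97X-D/6-311+G(d,p)//B3LYP-D3(BJ)/def2-SVP in the gas phase. From B3LYP-D3(BJ)/def2-SVP to ωB97X-D/6-311+G(d,p)//B3LYP-D3(BJ)/def2-SVP the barrier, counted from the separated molecules, rises by 4.9 kcal/mol; both barriers are in electronic energy in the gas phase.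

The last level remains to be read. Its single points give a barrier of 24.2 kcal/mol above the separated molecules, in electronic energy at ωB97X-D/def2-TZVP//B3LYP-D3(BJ)/def2-SVP in the gas phase. Across the step they give a -28.8 kcal/mol reaction energy between the separate, relaxed molecules of the two sides, in electronic energy at ωB97X-D/def2-TZVP//B3LYP-D3(BJ)/def2-SVP in the gas phase. From B3LYP-D3(BJ)/def2-SVP to ωB97X-D/def2-TZVP//B3LYP-D3(BJ)/def2-SVP the barrier, counted from the separated molecules, rises by 6.7 kcal/mol; both barriers are in electronic energy in the gas phase.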